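How far apart do two kinds of calculation put the barrier of this step, and what do I allow for on a next step like it?

The groups at the reacting atoms can be read straight off the drawn reaction, `N[C:6](N)([NH:2]O)[CH3:9]>>N[C:6](N)=[N:2]O.[CH4:9]`. A class means here the same pattern of bonds that form, break or change their order, between the same elements; its members are steps of two public data sets, computed anew.

Take the reactant `[CH3:9][C:6](N)(N)[NH:2]O` atom by atom. C6 is a saturated carbon with four neighbours and no hydrogen: two amino groups, the methyl carbon C9 and the nitrogen N2. N2 is joined to C6, to a hydroxyl oxygen and to one hydrogen, H2. C9 bears three hydrogens of its own and its bond to C6. Every species as drawn is neutral, and the reactant is a single molecule, so the step is one molecule coming apart into two.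

Four bonds change, all of them among C6, N2, H2 and C9. Two break: N2-H2 and C6-C9. One forms: C9-H2. The remaining one, C6-N2, is a single bond in the reactant and rises to a double bond. The two amino groups and the hydroxyl oxygen stay attached as drawn, and none of their bonds is among those that change. At the saddle point the reacting atoms C6, N2, H2 and C9 form a ring of four atoms.

New in the product `N[C:6](N)=[N:2]O` is the double bond between C6 and N2: C6 now bears the two amino groups and that double bond, and N2 bears the hydroxyl oxygen and no hydrogen. The other new bond, C9-H2, completes the fourth carbon-hydrogen bond of methane, `C`.

Both barriers are electronic energies in the gas phase, counted from the minimum at the reactant end of the path, on geometries from B3LYP-D3(BJ)/def2-SVP. The barrier of this step: 78.9 kcal/mol at M06-2X/def2-TZVP; 76.6 kcal/mol at ωB97M-V/def2-TZVP; the move, -2.3 kcal/mol. In its class, 175 steps computed alike, the same change comes to -0.5 kcal/mol in the median and to between -2.0 kcal/mol and +0.7 kcal/mol in eight of ten: this step lies under the lower end of that span. Between M06-2X/def2-TZVP and ωB97M-V/def2-TZVP the class's median move is small, -0.5 kcal/mol: on a next step of this class computed alike it is the allowance that counts: 1.5 kcal/mol around the barrier at M06-2X/def2-TZVP with the median added, as in eight of ten or more of these steps. This step's own sum, 78.4 kcal/mol, misses its barrier at ωB97M-V/def2-TZVP by 1.8 kcal/mol: more than the allowance; without the median added the miss is 2.3 kcal/mol; this step is itself among the 175 steps counted.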